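Start with what sits on the reacting atoms. The nitrone `[CH2:8]=[N+:6]([O-:9])CC` has a bare methylene, C8, double-bonded to N6, and N6 also carries the ethyl group and the oxygen O9. The carbon end of the nitrone has only hydrogens on it, and O9 has no group of its own. The alkyne `C[C:4]#[C:1]c1cccnc1` is internal: C4 carries a methyl group and C1 carries the pyridine ring. The two ends of the triple bond differ, and the nitrone can land on it in two ways.

Path 2, drawn with its labels, is `CC[N+:6](=[CH2:8])[O-:9].C[C:4]#[C:1]c1cccnc1>>CC[N:6]1[CH2:8][C:1](c2cccnc2)=[C:4](C)[O:9]1`. Here C8-C1 forms and O9-C4 forms, giving `CC[N:6]1[CH2:8][C:1](c2cccnc2)=[C:4](C)[O:9]1`, with the pyridine ring on the carbon joined to the methylene and the methyl group on the carbon joined to oxygen. Path 1 pairs the atoms the other way: C8-C4 forms and O9-C1 forms, giving `CC[N:6]1[CH2:8][C:4](C)=[C:1](c2cccnc2)[O:9]1`, with the ring on the carbon joined to oxygen. Either way the product has a ring of five atoms, C1-C4 drops to a double bond, and C8-N6 drops to a single bond.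

From the structures one would expect the pyridine ring to polarise the triple bond, with C4 as the end that should take up electron density best. The forecaster reasoned that the nitrone would attack mainly through C8, a premise that is probably mistaken, since the nucleophilic end of a nitrone is the oxygen. That pairing of C8 with C4 and O9 with C1 would be path 1. Path 2 would send C8 onto the carbon bearing the ring, which on the forecaster's premise goes against that polarisation. The forecaster expected that path 1 would have the lower barrier.

Unless the sentence names something else, read every energy as electronic energy at ωB97M-V/def2-TZVP on geometries from B3LYP-D3(BJ)/def2-SVP in the gas phase and every barrier as measured from the separated molecules. As to the two barriers, the blind forecast that path 1 would have the lower barrier does not hold: the barrier in electronic energy above the separated molecules at ωB97M-V/def2-TZVP//B3LYP-D3(BJ)/def2-SVP in the gas phase on path 2, 13.6 kcal/mol, and that on path 1, 14.5 kcal/mol, are about the same. Set side by side, the barrier in electronic energy above the separated molecules at ωB97M-V/def2-TZVP//B3LYP-D3(BJ)/def2-SVP in the gas phase of path 1 and that of path 2 lie 0.9 kcal/mol apart, which counts as about the same. Path 2 and path 1 lie too close to name a winner.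

What can be read from the transition states themselves? On each path the reacting atoms form a ring of five atoms at the transition state. The transition state is early in both paths. For what comes next, charges are IAO charges and bond orders are Wiberg bond orders in the IAO basis, at B3LYP-D3(BJ)/def2-SVP. The two paths are about the same in the mean share of their change in bond order that the two forming bonds have made, the charge on C8 and the charge on O9, all at the transition state.

Where do the two paths part? The balance between the two new bonds is the place to look: the synchronicity at the transition state of path 1, 0.80, is smaller than that at the transition state of path 2, 0.98. At the transition state of path 2, C8-C1 and O9-C4 are about equally far along.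

Now the alkyne carbons, where the two paths put different partners on each end. The calculation has -0.13 e on C1 at the transition state of path 2 and 0.05 e on C4. On path 1 the alkyne carbons carry -0.07 e on C4 at the transition state of path 1 and -0.01 e on C1.

Now the two products, the rings drawn above. The reaction energy in electronic energy between the separate, relaxed molecules of the two sides at ωB97M-V/def2-TZVP//B3LYP-D3(BJ)/def2-SVP in the gas phase on path 2, -49.7 kcal/mol, is lower than that on path 1, -47.5 kcal/mol.

A second pair of barriers stands beside these: the barrier in electronic energy above the separated molecules at B3LYP-D3(BJ)/def2-SVP in the gas phase on path 2, 9.1 kcal/mol, and that on path 1, 9.0 kcal/mol, are about the same.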